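Notes to self, starting from what the drawing shows at the reacting atoms: `C[Si](C)(C)[c:8]1[cH:7][cH:3]c(=O)o[cH:2]1.[CH:5]#[CH:6]>>C[Si](C)(C)[C:8]1=[CH:7][C@@H:3]2C(=O)O[C@H:2]1[CH:6]=[CH:5]2`.

As drawn, from left to right, this step is a Diels-Alder reaction of a 2-pyrone with an alkyne.

The pyrone is the left-hand molecule, `C[Si](C)(C)[c:8]1[cH:7][cH:3]c(=O)o[cH:2]1`: a six-membered ring with one ring oxygen and a carbonyl group on the carbon beside that oxygen. Its partner, `[CH:5]#[CH:6]`, is acetylene itself, with one hydrogen on each of C5 and C6 and no substituent. A trimethylsilyl group sits on C8, and C8 is directly bonded to the reacting atom C2. C2 carries one hydrogen and is attached to the ring oxygen. The other reacting atom of the pyrone, C3, also carries one hydrogen and is attached to the carbonyl carbon. C7 stands between C3 and C8.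

The right-hand side is one molecule, `C[Si](C)(C)[C:8]1=[CH:7][C@H:3]2[CH:5]=[CH:6][C@@H:2]1OC2=O`: C3 and C2 are its bridgeheads, joined by three two-atom bridges, one of them the carbonyl carbon with the ring oxygen. Two bonds form, C3-C5 and C2-C6. As drawn, no bond is gone; the other changes are changes of bond order. C3-C7 drops to a single bond. C8-C2 drops to a single bond as well. C7-C8 rises to a double bond. C5-C6, a triple bond on the left, is a double bond on the right.

Everything here is at B3LYP-D3(BJ)/def2-SVP in the gas phase, the geometries and harmonic frequencies too; for both reaction energies the reactant side's energy is taken off the product side's: a difference between the separate, relaxed molecules of the two sides; throughout this class two molecules become one. For this step the calculation gives a reaction energy of -39.3 kcal/mol in electronic energy and of -34.4 kcal/mol with zero-point energy: its correction is +4.9 kcal/mol. The correction is a change in zero-point energy, the energy that every vibration keeps even at absolute zero: two molecules end as one, so free motion has turned into further vibrations, and the product side holds more zero-point energy. Taking every class together, over 22,029 computed steps in which two molecules become one, none larger than 28 non-hydrogen atoms, +4.5 kcal/mol is the median correction, and from +3.4 kcal/mol to +5.6 kcal/mol lie four in five; without a class to go by, the estimate is the electronic reaction energy plus 4.5 kcal/mol, give or take 1.1 kcal/mol. That margin comes from the classes counted, most of them cycloadditions, and holds less often outside them. Narrowed to this class (389 counted steps) the median correction is +4.1 kcal/mol and four in five fall between +3.7 kcal/mol and +4.6 kcal/mol; this step's own correction lies over that range. With the class known, add 4.1 kcal/mol to a further step's electronic reaction energy to get the one with zero-point energy, with a margin of 0.5 kcal/mol, that range's farthest reach from its median; it is the correction's spread that the margin measures: how accurate the reaction energy is at this level is another matter. For this step the count of molecules alone leads to -34.8 kcal/mol, the calculation to -34.4 kcal/mol: a gap of 0.4 kcal/mol, inside the count's margin of 1.1 kcal/mol. The class's rule on this step: -39.3 kcal/mol plus 4.1 kcal/mol gives -35.2 kcal/mol, 0.8 kcal/mol from the computed -34.4 kcal/mol, outside the class's margin of 0.5 kcal/mol; here the coarser rule comes nearer.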